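The cyanomethyl member: `N#CC[CH:2]=[CH2:5].O=[N+]([O-])c1cccc([C:1](=[O:10])[O:6][OH:7])c1>>N#CC[C@H:2]1[CH2:5][O:7]1.O=[N+]([O-])c1cccc([C:1]([OH:10])=[O:6])c1`

The hydrogen member: `[CH2:5]=[CH2:2].O=[N+]([O-])c1cccc([C:1](=[O:10])[O:6][OH:7])c1>>[CH2:5]1[CH2:2][O:7]1.O=[N+]([O-])c1cccc([C:1]([OH:10])=[O:6])c1`

Taken from left to right as drawn, each of the two reactions is an epoxidation of an alkene by a peracid (the Prilezhaev reaction).

The oxygen source is the same in both members: the peracid on the left-hand side, a benzene ring with a nitro group and a peroxy acid group. In that group C1 carries O10 as its carbonyl oxygen and is also joined to O6, which leads on to O7 and H7. The right-hand side of both members holds the same spent reagent, the matching carboxylic acid. Beside the peracid on the left stands an alkene with its double bond between C2 and C5; beside the carboxylic acid on the right stands an epoxide.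

Three bonds are new on the right-hand side: C5-O7, C2-O7 and H7-O10. Two are gone: O7-H7 and O7-O6. C5-O7 and C2-O7 close a three-membered ring of C2, C5 and O7, and C5-C2 drops to a single bond. In the acid, O6-C1 rises to a double bond and C1-O10 drops to a single bond, with the former H7 now on O10.

The one change between the members is the group on C2. In the hydrogen member that group is a hydrogen atom, so the alkene is ethene and the epoxide is oxirane. In the cyanomethyl member it is a methylene carrying a cyano group. On both sides of the reaction the group sits directly on C2, an atom whose bonds change: an alkene carbon on the left and a ring carbon on the right. Its cyano group stands one carbon away from C2.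

Both reaction energies are defined alike: the difference between the separate, relaxed molecules of the two sides, with the left-hand side subtracted; a difference of 1.0 kcal/mol or less is too close to call; above that, the lower reaction energy is the more negative or less positive one; gas phase and electronic energy are common to the four reaction energies; reactants and products keep the structures optimised at B3LYP-D3(BJ)/def2-SVP, at whichever level their energy is computed.

The cyanomethyl member has a reaction energy of -54.1 kcal/mol at M06-2X/def2-TZVP, the hydrogen member one of -53.7 kcal/mol; with a difference of 0.4 kcal/mol no lower member is named.

For the reaction energy at ωB97M-V/def2-TZVP the calculation returns -50.7 kcal/mol for the cyanomethyl member and -49.5 kcal/mol for the hydrogen member; the difference comes to 1.2 kcal/mol, and the lower value belongs to the cyanomethyl member.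

The difference, the hydrogen member's reaction energy less the cyanomethyl member's, is itself a reaction energy: that of a formal exchange, the hydrogen member's reaction run forwards and the cyanomethyl member's run backwards.

As the level changes, the cyanomethyl member's reaction energy shifts by +3.4 kcal/mol, the hydrogen member's by +4.2 kcal/mol; with its sign, the difference is +0.4 kcal/mol before and +1.2 kcal/mol after the change, 0.8 kcal/mol apart.

Within the class (756 counted pairs from 492 reactions), a pair's difference changes by a median of 0.2 kcal/mol, against 3.1 kcal/mol for a reaction energy alone, both as sizes; in eight pairs out of ten the change is 0.4 kcal/mol or less; ranking is possible at M06-2X/def2-TZVP for 420 pairs: at ωB97M-V/def2-TZVP the ranking comes out the same in 391, opposite in none, too close to call in 29; this pair is one of the pairs counted for the class.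

In the case of one more pair from this class, take the difference as it stands at M06-2X/def2-TZVP and use that value at ωB97M-V/def2-TZVP: eight pairs out of ten stay within 0.4 kcal/mol; the lower member stays the lower in 391 of 420 pairs that can be ranked; one reaction energy alone shifts by 3.1 kcal/mol in the median, at least double the 0.2 kcal/mol of a difference; agreement between the two settings is counted; the accuracy of either level is a separate matter.

Held against that rule, this pair's difference changes by 0.8 kcal/mol, outside the rule's 0.4 kcal/mol; the call is too close at M06-2X/def2-TZVP; at ωB97M-V/def2-TZVP the lower reaction energy belongs to the cyanomethyl member.

How often such an estimate holds was counted on some computed cases of the class; for further cases it may hold less often.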